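Bonds to make and break, reading `O=[c:5]1[o:2][n:3][c:1](-[c:6]2ccc(-c3ccccc3)nc2)[o:8]1>>O=[C:5]=[O:2].c1ccc(-c2cc[c:6]([N:3]=[C:1]=[O:8])cn2)cc1`: C6-N3 forms, while C6-C1, N3-O2 and C5-O8 break. As drawn, from left to right, this step is a loss of carbon dioxide from a dioxazolone to an isocyanate (the Lossen type).

Now the reactant in detail, `O=[c:5]1[o:2][n:3][c:1](-[c:6]2ccc(-c3ccccc3)nc2)[o:8]1`. It holds a five-membered ring made of C5, O2, N3, C1 and O8. Walking round it: C5 is a carbonyl carbon, and its exocyclic oxygen carries no label and stays on C5 on both sides of the arrow. O2 links C5 to N3. N3 is drawn with a double bond to C1. O8 links C1 back to C5. That puts C5 between two ring oxygens, and C1 between N3 and O8.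

What the reacting atoms carry: N3 has no substituent, just its two ring neighbours, O2 and C1. O2 and O8 are ring oxygens with nothing else on them. C5 has its carbonyl oxygen. C1 is the one ring atom with a carbon substituent, and that substituent is an aryl group attached through C6.

The aryl group: C6 is a carbon of a pyridine ring, with the ring nitrogen meta to it. Both ring neighbours of C6 carry hydrogen. A phenyl group stands para to C6, on the ring carbon next to the pyridine nitrogen. The pyridine and phenyl rings are drawn the same on both sides of the arrow.

The products: C5 leaves with O2 and its carbonyl oxygen as carbon dioxide, `O=[C:5]=[O:2]`, and O2-C5 rises to a double bond. The other product is the isocyanate `[O:8]=[C:1]=[N:3][c:6]1ccc(-c2ccccc2)nc1`. In it, C1-O8 rises to a double bond, and C6 is attached to N3 and has lost its link to C1. The aryl group has moved from carbon to nitrogen, and the five-membered ring is gone. The count as drawn: one bond forms, three break, and two gain double-bond character.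

Energies are electronic, at B3LYP-D3(BJ)/def2-SVP in the gas phase, counted from the minimum at the reactant end of the path; how far a bond has come means the share made of its change in Wiberg bond order between the path's two ends. The step has a barrier of 42.0 kcal/mol and a reaction energy of -45.8 kcal/mol. The saddle point has C6-N3 at 2.14 Å (bond order 0.17), C6-C1 at 1.52 Å (bond order 0.86), N3-O2 at 1.93 Å (bond order 0.35) and C5-O8 at 2.10 Å (bond order 0.21). At the saddle point the four forming and breaking bonds have come 45% of their way on the mean; its class, 206 steps computed alike, has a median of 45%, with eight of ten from 44% to 46%: this step lies at that median. Of these steps the half with a reaction energy of -46.1 kcal/mol or under has its saddle points at a median of 45%, the other half at 45%: within a point of each other: in this class the two halves do not part; this step is of the less downhill half. Three classes computed alike, in the order of their median reaction energies, each with that median and with the median of how far the bonds have come at its saddle points: this step's class, 206 steps: -46.1 kcal/mol, 45%; a [2+2] cycloaddition of a ketene with a carbonyl compound to a beta-lactone, 371 steps: -30.4 kcal/mol, 34%; a Cope rearrangement, 509 steps: -2.0 kcal/mol, 49%. In this step's class the bonds have come within one point of the class's median in eight of ten or more of the steps: so much to allow for on a next step of the class.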